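Let us write the step on the board: `C[CH:5]=[N+:1]=[N-:2].Fc1ccc(C[C:8]#[CH:7])cc1>>C[C@H:5]1[N:1]=[N:2][CH:7]=[C:8]1Cc1ccc(F)cc1`. Two bonds have to be made, C5-C8 and N2-C7. Reading along the left-hand chain, C5 carries a methyl group and a hydrogen and is joined to N1, which has the formal plus charge, and N2 at the end has the formal minus charge. On the other partner, C7 is the terminal alkyne carbon with its hydrogen, and C8 carries the methylene group that leads to the fluorophenyl ring. C5-N1 drops to a single bond. C8-C7 is drawn triple on the left and double on the right. In the drawn product, C5, N1, N2, C7 and C8 make up a five-membered ring, and the formal charges are gone.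

As drawn, from left to right, this step is a 1,3-dipolar cycloaddition of a diazo compound to an alkyne.

We have the saddle point and the minima on both sides optimised at B3LYP-D3(BJ)/def2-SVP in the gas phase. At that saddle point the reacting atoms form a ring of five atoms. So we have two open questions on the board. How high is the barrier at this level? And what number do other levels give for this same saddle point?

We need a convention before we write any energy down. Unless something else is named, an energy here is an electronic energy at B3LYP-D3(BJ)/def2-SVP in the gas phase and a barrier is counted from the separated molecules. For the climb to the saddle point, the calculation gives a 9.9 kcal/mol barrier at B3LYP-D3(BJ)/def2-SVP in the gas phase, in electronic energy, above the separated molecules. For the whole step, through to the ring, we note a -57.7 kcal/mol reaction energy at B3LYP-D3(BJ)/def2-SVP in the gas phase, in electronic energy, between the separate, relaxed molecules of the two sides.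

Now we leave the structures as they are. Next on the board comes a 9.2 kcal/mol barrier at PBE0-D3(BJ)/def2-SVP//B3LYP-D3(BJ)/def2-SVP in the gas phase, in electronic energy, above the separated molecules. Let us put the shift beside it: from B3LYP-D3(BJ)/def2-SVP to PBE0-D3(BJ)/def2-SVP//B3LYP-D3(BJ)/def2-SVP the barrier, counted from the separated molecules, moves by 0.7 kcal/mol: the two values count as about the same; both barriers are in electronic energy in the gas phase. The whole step comes out with a -66.4 kcal/mol reaction energy at PBE0-D3(BJ)/def2-SVP//B3LYP-D3(BJ)/def2-SVP in the gas phase, in electronic energy, between the separate, relaxed molecules of the two sides.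

The next column on the board belongs to ωB97X-D/def2-SVP. For the saddle point we write a 12.6 kcal/mol barrier at ωB97X-D/def2-SVP//B3LYP-D3(BJ)/def2-SVP in the gas phase, in electronic energy, above the separated molecules. The whole step there carries a -63.8 kcal/mol reaction energy at ωB97X-D/def2-SVP//B3LYP-D3(BJ)/def2-SVP in the gas phase, in electronic energy, between the separate, relaxed molecules of the two sides. Against the level of the optimisation, the last entry on the board reads like this: from B3LYP-D3(BJ)/def2-SVP to ωB97X-D/def2-SVP//B3LYP-D3(BJ)/def2-SVP the barrier, counted from the separated molecules, rises by 2.7 kcal/mol; both barriers are in electronic energy in the gas phase.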